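`CC(=O)O[C@:9]1(C)[CH2:5][CH:1]=[N:3]1>>CC(=O)O/[C:9](C)=[N:3]/[CH:1]=[CH2:5]`

`C[C@@:9]1(C#N)[CH2:5][CH:1]=[N:3]1>>C/[C:9](C#N)=[N:3]\[CH:1]=[CH2:5]`

Each of the two reactions drawn here, read from left to right, is a four-electron ring opening of a 1-azetine.

The single change between the two structures is the group on C9: an acetoxy group, bound through its oxygen, in the acetoxy member, and a cyano group, bound through its carbon, in the cyano member. In both members the reactant is a four-membered ring of C9, C5, C1 and N3, with a methylene at C5, a double bond between C1 and N3, and a methyl group as the other substituent on C9. The ring opens at C5-C9, the one bond that breaks, and no new bond forms. C5-C1 rises to a double bond, N3-C9 rises to a double bond, and C1-N3 drops to a single bond. The changed group sits directly on C9, an atom that loses a bond. Each product is an open-chain imine: N3 carries a vinyl group made of C1 and C5, and C9 keeps its methyl group and the group of its member.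

For either member a barrier is the height above the reactant at its lowest located minimum; the barriers are given in electronic energy, all of them at B3LYP-D3(BJ)/def2-SVP; each structure is the one optimised in the gas phase, with the solvent model added by a single-point calculation; at 1.0 kcal/mol or less a gap counts as too close to call. The acetoxy member's barrier stands at 28.8 kcal/mol and the cyano member's at 34.7 kcal/mol in the gas phase, a gap of 5.9 kcal/mol with the acetoxy member as the lower. In a conductor-like polarizable continuum model of acetonitrile the barrier is 30.1 kcal/mol for the acetoxy member and 36.0 kcal/mol for the cyano member; the gap is 5.9 kcal/mol, and the lower barrier is the acetoxy member's. The change from the gas phase to the conductor-like model of acetonitrile moves the acetoxy member's barrier by +1.3 kcal/mol and the cyano member's by +1.3 kcal/mol; the gap, the cyano member's barrier less the acetoxy member's, stays at +5.9 kcal/mol: unchanged to the tenth. Over 399 counted pairs, made of 336 reactions of this class, a barrier's move has a median size of 0.4 kcal/mol, a gap's move one of 0.4 kcal/mol, and eight of ten gaps move by no more than 0.9 kcal/mol; of the 266 pairs whose gap is called in the gas phase, the order in the conductor-like model of acetonitrile is the same in 248, the reverse in none and too close to call in 18; this pair is one of those counted. With a further pair of the class in view, the gap in the conductor-like model of acetonitrile is usually found within 0.9 kcal/mol of the gap in the gas phase; the barriers themselves move no further in this class: 0.4 kcal/mol in the median against 0.4 kcal/mol; these numbers leave aside how near the continuum model comes to the truth. Here the gap moves by 0.0 kcal/mol, which is within the allowance of 0.9 kcal/mol; the acetoxy member has the lower barrier in the gas phase and in the conductor-like model of acetonitrile alike: the order holds.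

How often such an estimate holds was counted on some computed cases of the class; for further cases it may hold less often.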